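`CC(C)(C)O/[CH:5]=[CH:7]/[CH2:4][N:2]=[N+:6]=[N-:9]`

On the left, a tert-butoxy group sits on C5, one end of the double bond C5-C7, and the azide group sits on C4, the methylene carbon next to C7, through its nitrogen N2: `CC(C)(C)O/[CH:5]=[CH:7]/[CH2:4][N:2]=[N+:6]=[N-:9]>>CC(C)(C)O[C@H:5]([CH:7]=[CH2:4])[N:9]=[N+:6]=[N-:2]`. The step drawn here, read from left to right, is a [3,3]-sigmatropic shift of an allylic azide (Winstein rearrangement).

All three carbons of the chain are reacting atoms. C5 carries the ether oxygen and one hydrogen, C7 carries one hydrogen, and C4 carries two hydrogens. The tert-butyl group stands on that oxygen, one atom away from C5, and takes no part in the bond changes. The double bond between C5 and C7 is drawn trans, with the oxygen on C5 and C4 on C7 on opposite sides. The azide is a row of three nitrogens. N2 is the one bonded to carbon, N6 stands in the middle with a formal plus charge, and N9 is the free end with a formal minus charge. C5 and N9 are thus the two ends of the six-atom chain C5, C7, C4, N2, N6, N9.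

Between those two ends, N9-C5 forms, and N2-C4 breaks. C4-C7 rises to a double bond, and C7-C5 drops to a single bond. The two nitrogen-nitrogen bonds are drawn double on both sides of the arrow; in the drawing the formal minus charge now stands on N2, and N6 keeps its plus charge. What is new in the product is the azide group on C5, bound through N9, and a vinyl group made of C7 and C4. C5 now bears oxygen, nitrogen, hydrogen and that vinyl group, four different groups, and is drawn as a stereocentre.

Counted from the reactant at its lowest located minimum: electronic energies, gas phase, geometries from B3LYP-D3(BJ)/def2-SVP throughout. This step's barrier reads 22.1 kcal/mol at B3LYP/def2-SVP and 19.9 kcal/mol at B3LYP-D3(BJ)/def2-SVP, a move by -2.2 kcal/mol. Among the 46 steps of its class computed alike the median move is -2.7 kcal/mol; between -2.9 kcal/mol and -2.3 kcal/mol lie eight of ten: this step lies over the upper end of that span. A next step of this class computed alike: its barrier at B3LYP/def2-SVP plus the class's median, give or take 0.4 kcal/mol, is what to expect at B3LYP-D3(BJ)/def2-SVP: it held in eight of ten or more of these steps. For this step the sum is 19.4 kcal/mol and the barrier at B3LYP-D3(BJ)/def2-SVP 19.9 kcal/mol: 0.5 kcal/mol apart, outside the allowance; with nothing added the two barriers lie 2.2 kcal/mol apart; this step is one of the 46 steps counted.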